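Two carbon groups mark the drawing `C[C@H:8]1[CH:7]=[C:4](c2ccc(F)cc2)[CH2:2][C:9](=O)[O:5]1>>C/[CH:8]=[CH:7]\[C:4](c1ccc(F)cc1)=[CH2:2].O=[C:9]=[O:5]`: a methyl group on C8 and a para-fluorophenyl group on C4.

As drawn, from left to right, this step is a retro-hetero-Diels-Alder loss of carbon dioxide from a 3,6-dihydro-2-pyranone to a diene.

The reactant is a six-membered cyclic ester whose ring runs from the ester oxygen O5 through the carbonyl carbon C9, the methylene carbon C2, then C4 and C7, which share the ring's double bond, and C8, the reactant's stereocentre, back to O5. Two bonds break. C2-C9 joins the methylene carbon to the carbonyl carbon, and C8-O5 joins the stereocentre to the ester oxygen. No pair of atoms that stand apart in the reactant is joined by a new bond on the product side.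

Two molecules stand on the product side. One is carbon dioxide, built from C9, O5 and the carbonyl oxygen of the reactant; in it O5-C9 rises to a double bond. The other is an open-chain diene on the four carbons C2, C4, C7 and C8. In this diene, C2-C4 rises to a double bond and C7-C8 rises to a double bond, while C4-C7 drops to a single bond between them. The diene has an unsubstituted methylene end at C2, its para-fluorophenyl group on the inner carbon C4, and its methyl group on the far end carbon C8. C8 is no longer a stereocentre, and as drawn the methyl group and C4 stand cis across C7-C8.

Energies, geometries and harmonic frequencies alike come from B3LYP-D3(BJ)/def2-SVP, gas phase; throughout this class one molecule becomes two; for both reaction energies the reactant side's energy is taken off the product side's: a difference between the separate, relaxed molecules of the two sides; free energies are for ideal gases at 298.15 K, each species at 1 atm. The correction of this step is -14.6 kcal/mol: its reaction energy is 6.7 kcal/mol in electronic energy and -7.9 kcal/mol in free energy. By itself the entropy term is -12.1 kcal/mol: each of the two products has translation and rotation of its own, where the one reactant had a single share; beside the entropy term stands -2.5 kcal/mol of zero-point energy and thermal enthalpy. Over 8,144 computed steps of every class in which one molecule becomes two (up to 24 non-hydrogen atoms), the middle one of the corrections is -15.1 kcal/mol; four in five stay between -17.1 kcal/mol and -13.3 kcal/mol; where no class is known, take 15.1 kcal/mol off the electronic reaction energy and keep a margin of 2.0 kcal/mol. The margin is too narrow for some kinds of splitting, though, which take off about 18 kcal/mol. Within the class, over 492 counted steps, the correction has its median at -14.5 kcal/mol; -15.2 kcal/mol to -13.7 kcal/mol holds four of five; this step's own correction lies inside that range. With the class known, take 14.5 kcal/mol off a further step's electronic reaction energy to get the one in free energy, with a margin of 0.8 kcal/mol, that range's farthest reach from its median; the margins told here describe the correction's spread, not the reaction energy's accuracy. Here the rule by the count of molecules yields -8.4 kcal/mol and the calculation -7.9 kcal/mol: a gap of 0.5 kcal/mol, inside that rule's margin of 2.0 kcal/mol. The class's rule, worked likewise: 6.7 kcal/mol less 14.5 kcal/mol gives -7.8 kcal/mol, 0.1 kcal/mol from the computed -7.9 kcal/mol, inside the class's margin of 0.8 kcal/mol; the nearer estimate is the class's.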